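Start with the bonds in `CC(=O)OC[C@@H:6]1[O:9][C:8](=O)[C:2]1(C)C>>CC(=O)OC[CH:6]=[O:9].C[C:2](C)=[C:8]=O`: C2-C6 and O9-C8 break, C2-C8 rises to a double bond, and so does C6-O9. As drawn, from left to right, this step is a [2+2] cycloreversion of a beta-lactone to a ketene and a carbonyl compound.

So what are you looking at? The reactant is `CC(=O)OC[C@@H:6]1[O:9][C:8](=O)[C:2]1(C)C`. Its four-membered ring holds three carbons and one oxygen. Walk round it with the labels: C6 is bonded to O9, O9 to C8, C8 to C2, and C2 to C6. What makes it a lactone? C8 carries a carbonyl oxygen outside the ring and is bonded to the ring oxygen O9, so the ring contains an ester link.

Now, what sits on each reacting atom? C2 bears two methyl groups and has no hydrogen. C8 bears only the carbonyl oxygen beyond its two ring neighbours. O9 has no substituent: both of its bonds are ring bonds. C6 bears one hydrogen and a methylene group. The oxygen of an acetate ester stands on that methylene, and no bond of the acetate group changes. C6 is also the one stereocentre as drawn.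

Look at the ring again. C2-C6 and O9-C8 share no atom. The other two ring bonds, C2-C8 and C6-O9, are the two that become double bonds.

Where do the atoms go? Cut the two breaking bonds, and the ring comes apart into two molecules. One takes C6 and O9: that is `CC(=O)OC[CH:6]=[O:9]`, an aldehyde. There C6 still holds its hydrogen and the side chain with the acetate group, C6-O9 is the carbonyl group, and C6 is no longer a stereocentre. The other takes C2 and C8: that is `C[C:2](C)=[C:8]=O`, the ketene. There C2 keeps both methyl groups, C8 keeps its oxygen, and C2-C8 is the carbon-carbon double bond. Count up: two bonds break, none forms as drawn, and one molecule becomes two.

How far have the two breaking bonds come at the saddle point, and where does that stand among steps of the same class?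

Counted from the minimum at the reactant end of the path, the energies are electronic, at B3LYP-D3(BJ)/def2-SVP in the gas phase; how far a bond has come is measured by the share made of its change in Wiberg bond order from end to end of the path. 55.3 kcal/mol is the barrier, +29.2 kcal/mol the reaction energy. The saddle point in numbers: C2-C6 2.20 Å (bond order 0.35) and O9-C8 1.97 Å (bond order 0.32). The 143 steps of its class, computed alike, have a median of 62% for how far the two breaking bonds have come at the saddle point, and eight of ten lie between 55% and 68%; here it is 66% on the mean: this step lies inside that span. Up to a reaction energy of +25.4 kcal/mol, their median, these steps make up the less uphill half, with saddle points at a median of 57%; the other half at 65%: in this class the bonds have come less far at the saddle points of the less uphill steps; this step is of the more uphill half. Beside two other classes computed alike, from the most downhill on, each with its median reaction energy and the median of how far the bonds have come at its saddle points: 205 steps of the kind a 1,3-dipolar cycloaddition of a nitrile sulfide to an alkyne: -75.4 kcal/mol, 18%; 434 steps of the kind a 1,3-dipolar cycloaddition of an azide to an alkene: -21.0 kcal/mol, 35%; this step's own class, 143 steps: +25.4 kcal/mol, 62%. On a next step of this step's class allow for 7 points to either side of the class's median: eight of ten or more of its steps lie within that; less far the less uphill that next step is.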